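Notes to self on `C=C[C:9](=[CH2:6])[NH2:2].O=[C:4]=[NH:3]>>[H]/[N:2]=[C:9](/C=C)[CH2:6][C:4](=O)[NH2:3]`. Read the drawing before anything else. In `C=C[C:9](=[CH2:6])[NH2:2]` the carbon C9 carries three things: the terminal methylene C6 by a double bond, the amino nitrogen N2 with its hydrogen H2, and a vinyl group that takes no part in the bond changes. In `O=[C:4]=[NH:3]` the carbon C4 sits between an oxygen and the nitrogen N3. The product `[H]/[N:2]=[C:9](/C=C)[CH2:6][C:4](=O)[NH2:3]` is one molecule, an imine with an amide arm.

Bookkeeping: C6-C4 forms, N3-H2 forms, N2-H2 breaks. C6-C9 drops to a single bond, C9-N2 rises to a double bond, and C4-N3 drops to a single bond. The reacting atoms C6, C9, N2, H2, N3 and C4 form a ring of six atoms at the transition state.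

What would one expect with no numbers at hand? The forecaster reasoned that the lone pair on N2 pushes electron density onto C6 and that C4 is strongly electrophilic. It reasoned that H2 turns acidic only once charge has shifted between the partners, so the carbon-carbon bond should be further along than the new bond to H2 at the saddle point. H2 was expected to sit mostly on N2, with only a long contact to N3. The forecaster thought that bending the isocyanate and giving up some diene conjugation would cost energy. It expected the attraction between the partners to offset this, so the barrier should be small.

The RGD1 data set reports no path followed from this saddle point at a DFT level; it assigned the saddle point to this reaction with a trained classifier. The saddle point and the energies are the set's: electronic energies at B3LYP-D3/TZVP in the gas phase, each side as the set optimised it, each molecule on its own. Ours, at B3LYP-D3(BJ)/def2-SVP on the set's geometries, are the bond orders (Wiberg, IAO basis) and the IAO charges.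

Geometry of the saddle point comes next in these notes, and the optimised structure has 1.81 Å for C6-C4 and 1.51 Å for N3-H2 and 1.16 Å for N2-H2 at the transition state. On the carbon-carbon distance: the forecast of 1.95 Å for C6-C4 is 0.14 Å longer than the calculated value and counts as a hit. The forecast of 1.75 Å for N3-H2 is 0.24 Å longer than the calculated value.

How far has each bond come? In shares of bond order, C6-C4 has made 64% of its change in bond order, and N3-H2 has made 34% of its change in bond order. For the breaking bond, N2-H2 has made 38% of its change in bond order. Setting the two forming bonds side by side, the blind forecast that C6-C4 would be further along than N3-H2 at the transition state holds: at the transition state, N3-H2 is less advanced than C6-C4. As for the position overall, on average the three forming and breaking bonds stand at 46% of their change in bond order at the transition state, and the transition state is central. The three bonds that only change order show a C6-C9 bond order of 1.27 at the transition state, a C9-N2 bond order of 1.30 and a C4-N3 bond order of 1.56.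

Now the energies. The calculation gives a 29.3 kcal/mol barrier above the separate reactants. Regarding that height, the blind forecast of 12.0 kcal/mol for the barrier lies 17.3 kcal/mol under the calculated value. Comparing the two sides yields a -17.1 kcal/mol reaction energy. The way back has a reverse barrier above the product that comes to 46.4 kcal/mol.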